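`COC(OC)[C:5]1([C:9](=O)[N:3]=[N+:2]=[N-:6])CCCC1`

Note to self, reading the drawing: C5 is a ring carbon with no hydrogen on it, and it carries a dimethoxymethyl group and the carbonyl carbon C9 of an acyl azide arm, whose nitrogen chain runs N3, N2, N6: `COC(OC)[C:5]1([C:9](=O)[N:3]=[N+:2]=[N-:6])CCCC1>>COC(OC)[C:5]1([N:3]=[C:9]=O)CCCC1.[N:2]#[N:6]`. As drawn, from left to right, this step is a Curtius rearrangement. The reactant `COC(OC)[C:5]1([C:9](=O)[N:3]=[N+:2]=[N-:6])CCCC1` is one neutral molecule, built on a ring of five carbons. Inside its azide, N2 bears a formal positive charge and N6 a formal negative one, and N3 is bonded to C9 and N2. On the other side stand two molecules. One is the isocyanate `COC(OC)[C:5]1([N:3]=[C:9]=O)CCCC1`, which is the only product holding the ring; the other is dinitrogen `[N:2]#[N:6]`, made of N2 and N6 and carrying no formal charges. New on the product side is C5-N3. Gone are C5-C9 and N3-N2. C9-N3, drawn single in the reactant, rises to a double bond. N2-N6, drawn double in the reactant, rises to a triple bond. C5 is attached to the arm through carbon on the left and through nitrogen on the right. N3 has changed one partner for another: N2 is gone from it and C5 has taken that place, with C9 now doubly bonded to it.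

Geometries, harmonic frequencies and energies are all computed at B3LYP-D3(BJ)/def2-SVP in the gas phase; both reaction energies are differences between the separate, relaxed molecules of the two sides, product side less reactant side; the class is one in which one molecule becomes two; each species counts as an ideal gas at 1 atm, 298.15 K. The electronic reaction energy of this step, -45.3 kcal/mol, becomes -58.4 kcal/mol in free energy: the correction amounts to -13.1 kcal/mol. By itself the entropy term is -11.4 kcal/mol: each of the two products has translation and rotation of its own, where the one reactant had a single share; the remaining -1.7 kcal/mol of the correction comes from zero-point energy and thermal enthalpy. Whatever the class, over 8,144 computed steps in which one molecule becomes two, the largest with 24 non-hydrogen atoms, around a median of -15.1 kcal/mol, four in five of the corrections lie from -17.1 kcal/mol to -13.3 kcal/mol; so a step of no known class is estimated by its electronic reaction energy less 15.1 kcal/mol, with 2.0 kcal/mol as the margin. The margin is too narrow for some kinds of splitting, though, which take off about 18 kcal/mol. For the 224 steps counted in this class alone the correction has a median of -12.7 kcal/mol and spans -13.3 kcal/mol to -12.0 kcal/mol in four cases of five; this step lies inside that range. With the class known, take 12.7 kcal/mol off a further step's electronic reaction energy to get the one in free energy, with a margin of 0.7 kcal/mol, that range's farthest reach from its median; such a margin covers the correction alone and says nothing of how accurate either reaction energy is. For this step the count of molecules alone leads to -60.4 kcal/mol, the calculation to -58.4 kcal/mol: a gap of 2.0 kcal/mol, inside the count's margin of 2.0 kcal/mol. The class's rule, worked likewise: -45.3 kcal/mol less 12.7 kcal/mol gives -58.0 kcal/mol, 0.4 kcal/mol from the computed -58.4 kcal/mol, inside the class's margin of 0.7 kcal/mol; on this step the class's rule is the closer of the two. For steps of this kind the more reliable ωB97M-V/def2-TZVP puts the electronic reaction energy about 9 kcal/mol lower than B3LYP-D3(BJ)/def2-SVP does, which would make it about -54 kcal/mol for this step.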